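Two bonds have to be made in `FC(F)(F)[C:6]#[N+:2][O-:5].CC[CH:3]=[S:7]>>CC[C@@H:3]1[O:5][N:2]=[C:6](C(F)(F)F)[S:7]1`, C6-S7 and O5-C3, and no atom has to part entirely from a partner. As drawn, from left to right, this step is a 1,3-dipolar cycloaddition of a nitrile oxide to a thiocarbonyl group. The nitrile oxide `[O-:5][N+:2]#[C:6]C(F)(F)F` carries a trifluoromethyl group on C6, and C6 is triply bonded to N2. N2 bears a formal positive charge, and O5, its terminal neighbour, bears a formal negative charge. The thiocarbonyl partner `CC[CH:3]=[S:7]` is an uncharged three-carbon chain that ends in C3, where a double bond links the carbon to S7; C3 also bears one hydrogen and an ethyl group. The product `CC[C@@H:3]1[O:5][N:2]=[C:6](C(F)(F)F)[S:7]1` is one neutral molecule with a ring of five atoms, running C3, O5, N2, C6, S7 and back to C3. In this ring, the triple bond C6-N2 has become a double bond, and S7-C3 drops to a single bond. The formal charges on N2 and O5 are gone. S7 now links two carbons, C3 and C6. C3 has four different substituents, the ethyl group, hydrogen, O5 and S7, and is a stereocentre drawn with one configuration. The geometries come from B3LYP-D3(BJ)/def2-SVP and stay the same at both levels; the comparison is of electronic energies in the gas phase; a reaction energy is the difference between the separate, relaxed molecules of the two sides. This step's reaction energy reads -40.0 kcal/mol at B3LYP/def2-SVP and -46.5 kcal/mol at B3LYP-D3(BJ)/def2-SVP, a shift of -6.5 kcal/mol. Among the 71 steps counted for this class, the shift has a median of -6.8 kcal/mol, eight of ten from -7.9 kcal/mol to -5.3 kcal/mol; this step is among those counted and lies inside that span. With a further step of this class in hand, the estimate of the reaction energy at B3LYP-D3(BJ)/def2-SVP is the value at B3LYP/def2-SVP less 6.8 kcal/mol; the margin is 1.5 kcal/mol (how far the span above reaches from its median); the margin is on the shift between the two levels alone, not on how accurate either level is. This step by the rule: -40.0 kcal/mol less 6.8 kcal/mol comes to -46.8 kcal/mol, against -46.5 kcal/mol at B3LYP-D3(BJ)/def2-SVP, a gap of 0.3 kcal/mol, inside the margin. With the geometries unchanged, a better level, ωB97M-V/def2-TZVP, gives this step a reaction energy of -54.4 kcal/mol.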